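From `C=C(NC(C)=O)/[CH:5]=[CH:2]\[CH:8]=[CH:6]/[CH3:3]>>C=C(NC(C)=O)[CH2:5]/[CH:2]=[CH:8]\[CH:6]=[CH2:3]` the forecaster reasoned that H3 would leave the methyl carbon C3 and land on C5 at the far end of the diene.

As drawn, from left to right, this step is a [1,5]-sigmatropic hydrogen shift.

The drawing gives the bookkeeping. C3 is a methyl carbon at one end of the chain. C5 sits at the other end, joined to the carbon that carries the acetamido group and a terminal methylene. H3-C3 breaks and H3-C5 forms. C3-C6 rises to a double bond and C8-C2 rises to a double bond, while C6-C8 drops to a single bond and C2-C5 drops to a single bond. In the product C5 is a saturated carbon holding the former H3, and C3 is a methylene end.

The forecaster reasoned that breaking a strong carbon-hydrogen bond would be only partly repaid in the cyclic transition state. It thought that the reactant would have to twist about C8-C2 before the hydrogen could move, and that this twist would cost free energy. It argued that the product should lie above the reactant since the acetamido alkene would lose its conjugation and an internal alkene would give way to a terminal one. The forecaster concluded that these costs would all feed into the barrier. The forecaster reasoned that the hydrogen should sit close to midway since C3 and C5 would be similar partners. It expected the bond to C3 to be slightly longer than the forming bond to C5. The forecaster judged that the transition state would be central.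

Now to the calculation, and the price of the step comes first. For the energies, unless something else is named, barriers are counted from the reactant at its lowest located minimum and given in free energy (low modes after Grimme, 1 M), in the gas phase, at ωB97M-V/def2-TZVP//B3LYP-D3(BJ)/def2-SVP. The climb comes out as a barrier of 37.1 kcal/mol at ωB97M-V/def2-TZVP//B3LYP-D3(BJ)/def2-SVP in the gas phase, in free energy (low modes after Grimme, 1 M), above the reactant at its lowest located minimum. The blind forecast of 37.0 kcal/mol for the barrier in free energy (low modes after Grimme, 1 M) above the reactant at its lowest located minimum at ωB97M-V/def2-TZVP//B3LYP-D3(BJ)/def2-SVP in the gas phase turned out 0.1 kcal/mol too low, which counts as a hit. The balance for the whole step is a reaction energy of 0.7 kcal/mol at ωB97M-V/def2-TZVP//B3LYP-D3(BJ)/def2-SVP in the gas phase, in free energy (low modes after Grimme, 1 M), between the reactant and the product, each at its lowest located minimum. The path has a single stage.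

With the price settled, I want to see the hydrogen in flight, and the bond it leaves is the place to begin. The calculation starts from H3-C3 at 1.10 Å at the reactant end of the path. The optimised saddle point has H3-C3 at 1.44 Å at the transition state. The forecast of 1.44 Å for H3-C3 turned out exactly right, which counts as a hit.

The bond it is making comes next. The finished product has H3-C5 at 1.10 Å at the product end of the path, and the saddle point has H3-C5 at 1.43 Å at the transition state. The forecast of 1.40 Å for H3-C5 turned out 0.03 Å too short, which counts as a hit.

Lengths tell me where the atoms are, and the electrons are the next thing to check. A yardstick is needed here: bond orders are Wiberg bond orders in the IAO basis and charges are IAO charges, at B3LYP-D3(BJ)/def2-SVP. The travelling hydrogen has a charge of 0.15 e on H3 at the reactant end of the path and a charge of 0.15 e on H3 at the transition state. The carbon it leaves has a charge of -0.39 e on C3 at the reactant end of the path and a charge of -0.34 e on C3 at the transition state. The carbon it reaches has a charge of -0.14 e on C5 at the reactant end of the path and a charge of -0.21 e on C5 at the transition state.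

Bond orders give the same moment in another currency. Around the hydrogen the saddle point shows a bond order of 0.45 for H3-C3 and a bond order of 0.46 for H3-C5. Along the chain stand a bond order of 1.42 for C3-C6 and a bond order of 1.48 for C8-C2. Beside them stand a bond order of 1.41 for C6-C8 and a bond order of 1.31 for C2-C5.

That leaves the question of where on the road the saddle point sits. H3-C3 stands at 53% of its change in bond order, and H3-C5 stands at 49% of its change in bond order. The two forming and breaking bonds have made 51% of their change in bond order on average. As for the position of the transition state along the path, the blind forecast that the transition state would be central holds: the transition state is central.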